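The bonds to make in `CC[C:1]#[N+:8][CH2-:6].COC(=O)C[C:9](C)=[CH2:4]>>CC[C:1]1=[N:8][CH2:6][C@:9](C)(CC(=O)OC)[CH2:4]1` are C1-C4 and C6-C9. No bond is drawn as breaking outright, and C4-C9 drops to a single bond. As drawn, from left to right, this step is a 1,3-dipolar cycloaddition of a nitrile ylide to an alkene.

Look at the partners as a chemist planning the step would. The ylide `[CH2-:6][N+:8]#[C:1]CC` has an ethyl group on C1, a formal plus charge on N8 and a formal minus charge on the methylene end, C6. The alkene `[CH2:4]=[C:9](C)CC(=O)OC` has its own methylene end at C4, while C9 carries a methyl group and a side chain ending in the methyl ester. Join C1 to C4 and C6 to C9, and the product `CC[C:1]1=[N:8][CH2:6][C@:9](C)(CC(=O)OC)[CH2:4]1` appears, with a five-membered ring made of C1, N8, C6, C9 and C4. The formal charges are gone, the triple bond of the ylide has become a double bond in the ring, and C9 now bears four carbons.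

The saddle point and the minima on both sides were optimised at B3LYP-D3(BJ)/def2-SVP, and each other level is a single point on those structures. How high is the barrier to this ring, and how much does that number differ from one level to the next?

For the energies here, unless something else is named, barriers are counted from the separated molecules and given in electronic energy, in the gas phase, at B3LYP-D3(BJ)/def2-SVP.

Two of the other levels share one basis set, and the other two share the basis set of the geometry. Start with the first pair. From B3LYP-D3(BJ)/def2-SVP to B3LYP/6-31G(d)//B3LYP-D3(BJ)/def2-SVP the barrier, counted from the separated molecules, rises by 6.0 kcal/mol; both barriers are in electronic energy in the gas phase. On the same basis set, from B3LYP-D3(BJ)/def2-SVP to M06-2X/6-31G(d)//B3LYP-D3(BJ)/def2-SVP the barrier, counted from the separated molecules, moves by 0.6 kcal/mol: the two values count as about the same; both barriers are in electronic energy in the gas phase.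

Now for the second pair. From B3LYP-D3(BJ)/def2-SVP to PBE0-D3(BJ)/def2-SVP//B3LYP-D3(BJ)/def2-SVP the barrier, counted from the separated molecules, moves by 0.8 kcal/mol: the two values count as about the same; both barriers are in electronic energy in the gas phase. For the remaining level, from B3LYP-D3(BJ)/def2-SVP to ωB97X-D/def2-SVP//B3LYP-D3(BJ)/def2-SVP the barrier, counted from the separated molecules, rises by 2.2 kcal/mol; both barriers are in electronic energy in the gas phase.

What are the barriers themselves? Level after level on the same structures (the saddle point and the minima on both sides, from B3LYP-D3(BJ)/def2-SVP), the barrier in electronic energy above the separated molecules in the gas phase reads 4.9 kcal/mol at B3LYP-D3(BJ)/def2-SVP, 10.9 kcal/mol at B3LYP/6-31G(d), 5.5 kcal/mol at M06-2X/6-31G(d), 4.1 kcal/mol at PBE0-D3(BJ)/def2-SVP and 7.1 kcal/mol at ωB97X-D/def2-SVP.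

Now the reaction energies, in the same order of levels, with the two partners on one side and the ring on the other. The calculation puts the step at a -74.0 kcal/mol reaction energy in electronic energy between the separate, relaxed molecules of the two sides at B3LYP-D3(BJ)/def2-SVP in the gas phase. The first single point comes out with a -66.0 kcal/mol reaction energy in electronic energy between the separate, relaxed molecules of the two sides at B3LYP/6-31G(d)//B3LYP-D3(BJ)/def2-SVP in the gas phase. Next stands a -84.2 kcal/mol reaction energy in electronic energy between the separate, relaxed molecules of the two sides at M06-2X/6-31G(d)//B3LYP-D3(BJ)/def2-SVP in the gas phase. Then comes a -84.0 kcal/mol reaction energy in electronic energy between the separate, relaxed molecules of the two sides at PBE0-D3(BJ)/def2-SVP//B3LYP-D3(BJ)/def2-SVP in the gas phase. The closing value is a -83.3 kcal/mol reaction energy in electronic energy between the separate, relaxed molecules of the two sides at ωB97X-D/def2-SVP//B3LYP-D3(BJ)/def2-SVP in the gas phase.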